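On the board we have two open-chain molecules: a nitrone whose carbon end carries a vinyl group and whose nitrogen carries a methyl group, and a nitroalkene with a methyl group and a free methylene end.

`C=C/[CH:6]=[N+:1](/C)[O-:3].C[C:7]([N+](=O)[O-])=[CH2:5]>>C=C[C@H:6]1[N:1](C)[O:3][C@@:7](C)([N+](=O)[O-])[CH2:5]1`

The product is an isoxazolidine ring of five atoms. Two bonds form, C6-C5 and O3-C7. In the calculation, where the path begins, the two partners lie side by side in one complex.

Atom by atom, the IAO charge, at B3LYP-D3(BJ)/def2-SVP, in e at the reactant end of the path, then at the transition state, then at the product end: C6 -0.09, -0.02, 0.00; N1 0.28, 0.17, -0.09; O3 -0.51, -0.40, -0.31; C5 -0.28, -0.31, -0.27; C7 0.08, 0.10, 0.28.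

N1 is the nitrone nitrogen, drawn with a formal positive charge, sitting between the methyl group, the oxide oxygen and the carbon that bears the vinyl group; the largest shift toward negative charge among the labelled atoms on the way to the transition state is N1's: 0.11 e. O3 is its neighbour, the oxide oxygen drawn with the formal negative charge and bonded to nitrogen alone in the reactant, and on the way to the transition state O3 has become more positive by 0.11 e: the largest such shift among the labelled atoms. Of the whole shift in charge on the labelled atoms the larger part lies after the transition state.

Bond by bond, the Wiberg order (IAO basis, at B3LYP-D3(BJ)/def2-SVP) at the reactant end of the path, the transition state, the product end: C6-C5 0.01, 0.48, 0.97; O3-C7 0.01, 0.33, 1.02; C6-N1 1.47, 1.24, 0.97; C5-C7 1.87, 1.40, 0.97; N1-O3 1.29, 1.24, 0.92.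

C6-C5 joins the nitrone carbon to the methylene end of the nitroalkene, while O3-C7 joins the oxide oxygen to the alkene carbon that holds both the methyl group and the nitro group. For these two bonds the computed orders show that at the transition state C6-C5, which forms, has gone through 49% of its change in bond order, the most among the bonds that form or break, and O3-C7, which forms, through 32%, the least. Reactant end of the path, transition state, product end: in that order, the sum of the Wiberg orders of the changing bonds that end at one atom: N1 (C6-N1 and N1-O3): 2.76, 2.48, 1.89, the transition state's neither the lowest nor the highest of the three by as much as 0.10; O3 (O3-C7 and N1-O3): 1.30, 1.57, 1.94, the transition state's neither the lowest nor the highest of the three by as much as 0.10.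

The reacting atoms of nitrone and nitroalkene meet in a ring of five atoms at the exo transition state, and for it we get a 12.4 kcal/mol barrier in electronic energy above the separated molecules at ωB97M-V/def2-TZVP//B3LYP-D3(BJ)/def2-SVP in the gas phase.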